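In `C=CC[N:2]=[N+:8]=[N-:5].C/[CH:1]=[CH:7]/C=O>>C=CC[N:2]1[N:8]=[N:5][C@@H:1](C)[C@@H:7]1C=O`, which bonds have to be made and broken, and what stands at the reacting atoms on each side?

The step drawn here, read from left to right, is a 1,3-dipolar cycloaddition of an azide to an alkene.

Two bonds have to be made, N2-C7 and N5-C1. N2-N8 drops to a single bond, C7-C1 drops to a single bond, and no pair of bonded atoms comes apart. Two molecules stand on the left. One, `C=CC[N:2]=[N+:8]=[N-:5]`, is allyl azide: a chain of three nitrogens, N2, N8 and N5, with N2 bonded to the methylene carbon of the allyl group, a formal positive charge on N8 and a formal negative charge on N5. The other, `C/[CH:1]=[CH:7]/C=O`, is crotonaldehyde: C1 and C7 share a trans double bond, C1 carries a methyl group and one hydrogen, and C7 carries the aldehyde group and one hydrogen. One molecule stands on the right, `C=CC[N:2]1[N:8]=[N:5][C@@H:1](C)[C@@H:7]1C=O`, a triazoline with a ring of five atoms: N2, N8, N5, C1 and C7. Neither N8 nor N5 bears a formal charge in it, and C1 and C7 are both drawn as stereocentres.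

A reaction energy is the difference between the separate, relaxed molecules of the two sides; the comparison is of electronic energies in the gas phase; the geometries come from B3LYP-D3(BJ)/def2-SVP and stay the same at both levels.

From B3LYP/def2-SVP to B3LYP-D3(BJ)/def2-SVP this step's reaction energy goes from -17.6 kcal/mol to -24.8 kcal/mol: the reaction energy shifts by -7.2 kcal/mol.

Over 636 counted steps of this class, the median shift is -7.5 kcal/mol, with eight of ten between -9.2 kcal/mol and -6.0 kcal/mol; this step is among those counted and lies inside that span.

On a further step of the class, take 7.5 kcal/mol off the value at B3LYP/def2-SVP, and the result estimates that step's reaction energy at B3LYP-D3(BJ)/def2-SVP, usually to within 1.7 kcal/mol (how far that span reaches from its median); the margin is on the shift between the two levels alone, not on how accurate either level is.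

Worked on this step, -17.6 kcal/mol less 7.5 kcal/mol makes -25.1 kcal/mol; the value computed at B3LYP-D3(BJ)/def2-SVP is -24.8 kcal/mol, a gap of 0.3 kcal/mol, inside the margin.

How often such an estimate holds was counted on some computed cases of the class; for further cases it may hold less often.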